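Two bonds have to be made in `FC(F)[C:7]#[N+:3][S-:1].C/[N:6]=[CH:5]/CC(F)(F)F>>C[N:6]1[S:1][N:3]=[C:7](C(F)F)[C@H:5]1CC(F)(F)F`: C7-C5 and S1-N6. Neither partner has to lose a bond altogether. C5-N6 drops to a single bond, and C7-N3 is drawn triple on the left and double on the right. In the left partner S1 and C7 are the two ends of a three-atom chain, and C7 carries the difluoromethyl group. In the right partner N6 carries a methyl group and C5 a trifluoroethyl group. The two new bonds join the ends of that chain to the two atoms of C5-N6, so a ring closes. The product `CN1SN=C(C(F)F)[C@H]1CC(F)(F)F` holds a five-membered ring.

As drawn, from left to right, this step is a 1,3-dipolar cycloaddition of a nitrile sulfide to an imine. This way round is computed here as a rival to the other one; whether partners of these two kinds take it in an experiment is not said here.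

Before any barrier is quoted, what has to be known? How high does the saddle point of this step stand, in which kind of energy, and counted from where? For what comes next, the level is ωB97M-V/def2-TZVP//B3LYP-D3(BJ)/def2-SVP in the gas phase and the energies are given in electronic energy, unless something else is named; a barrier is counted from the separated molecules. In the calculation, the saddle point carries a 12.2 kcal/mol barrier in electronic energy above the separated molecules at ωB97M-V/def2-TZVP//B3LYP-D3(BJ)/def2-SVP in the gas phase.

Is that bare number all a careful reader needs? Zero-point energy is the vibrational energy that a molecule keeps even at the bottom of its potential well. With that term the step has a 13.1 kcal/mol barrier in electronic energy with zero-point energy above the separated molecules at ωB97M-V/def2-TZVP//B3LYP-D3(BJ)/def2-SVP in the gas phase. What of enthalpy? Next comes a 12.7 kcal/mol barrier in enthalpy above the separated molecules at ωB97M-V/def2-TZVP//B3LYP-D3(BJ)/def2-SVP in the gas phase. How far does that move the count from the bare number? Going from electronic energy to enthalpy at B3LYP-D3(BJ)/def2-SVP in the gas phase moves the barrier, counted from the separated molecules, by 0.5 kcal/mol, which counts as about the same.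

Free energy is the next thing to ask for. The step then shows a 26.0 kcal/mol barrier in free energy (harmonic, 1 atm) above the separated molecules at ωB97M-V/def2-TZVP//B3LYP-D3(BJ)/def2-SVP in the gas phase. Set against the bare number, going from electronic energy to free energy (harmonic, 1 atm) at B3LYP-D3(BJ)/def2-SVP in the gas phase raises the barrier, counted from the separated molecules, by 13.8 kcal/mol. Does the treatment of the low modes matter? The answer is a 27.0 kcal/mol barrier in free energy (low modes after Grimme, 1 atm) above the separated molecules at ωB97M-V/def2-TZVP//B3LYP-D3(BJ)/def2-SVP in the gas phase. And the standard state? The harmonic treatment now shows a 24.1 kcal/mol barrier in free energy (harmonic, 1 M) above the separated molecules at ωB97M-V/def2-TZVP//B3LYP-D3(BJ)/def2-SVP in the gas phase. The low-mode treatment shows a 25.1 kcal/mol barrier in free energy (low modes after Grimme, 1 M) above the separated molecules at ωB97M-V/def2-TZVP//B3LYP-D3(BJ)/def2-SVP in the gas phase.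

All of these counts began at the separated molecules. But is that the only place to begin? The path has a minimum at its reactant end, and a sceptic has to ask what the climb from there costs. That climb comes out as a 15.8 kcal/mol barrier in electronic energy above the complex of the two partners at ωB97M-V/def2-TZVP//B3LYP-D3(BJ)/def2-SVP in the gas phase. The same question in free energy meets a 19.9 kcal/mol barrier in free energy (harmonic, 1 atm) above the complex of the two partners at ωB97M-V/def2-TZVP//B3LYP-D3(BJ)/def2-SVP in the gas phase.

How far apart do the two zeros lie? Counted from the complex of the two partners the barrier in electronic energy at B3LYP-D3(BJ)/def2-SVP in the gas phase is 6.9 kcal/mol higher than counted from the separated molecules. Keep basis-set superposition in mind: with a double-zeta basis, partners that sit close use each other's basis functions, so the complex and the saddle point both come out a few kcal/mol too low relative to the separated molecules.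

Where does the step lead? The step has a reaction energy in electronic energy between the minima at the two ends of the path at B3LYP-D3(BJ)/def2-SVP in the gas phase that comes to -30.4 kcal/mol. It also has a reaction energy in electronic energy between the minima at the two ends of the path at ωB97M-V/def2-TZVP//B3LYP-D3(BJ)/def2-SVP in the gas phase that comes to -42.4 kcal/mol.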